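`CC(=O)[N-:7][N+:1](C)=[CH2:4].CO[C:6](C)=[CH2:3]`

Which bonds have to be made, and which have to change their order, among N7, N1, C4, C3 and C6 in `CC(=O)[N-:7][N+:1](C)=[CH2:4].CO[C:6](C)=[CH2:3]>>CO[C@:6]1(C)[N:7](C(C)=O)[N:1](C)[CH2:4][CH2:3]1`?

The step drawn here, read from left to right, is a 1,3-dipolar cycloaddition of an azomethine imine to an alkene.

Two bonds form: C4-C3 and N7-C6. No bond breaks. C4-N1 drops to a single bond, and C3-C6 drops to a single bond.

What does the azomethine imine bring to these changes? In `[CH2:4]=[N+:1](C)[N-:7]C(C)=O` the reacting atoms form an open chain of three, C4, N1 and N7. C4 is a methylene end, doubly bonded to N1. N1 carries the formal positive charge and a methyl group. N7 is singly bonded to N1, carries the formal negative charge and bears an acetyl group, attached through its carbonyl carbon.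

What does the alkene bring? In `[CH2:3]=[C:6](C)OC` the two ends of the double bond are unlike. C3 is a methylene end with two hydrogens. C6 has no hydrogen: it carries a methyl group and a methoxy group, the latter attached through oxygen.

Which end is joined to which? The methylene end C3 is joined to the methylene end C4, and the substituted carbon C6 is joined to N7, the nitrogen with the acetyl group.

What is new in the product? `CO[C@@:6]1(C)[CH2:3][CH2:4][N:1](C)[N:7]1C(C)=O` contains a saturated five-membered ring of N7, N1, C4, C3 and C6, and neither formal charge remains. C6 now bears four different groups and is a stereocentre, drawn with one configuration. N7 and N1 are neutral ring nitrogens, still bearing the acetyl and methyl groups, and C3 and C4 are adjacent ring methylene groups.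

The geometries come from B3LYP-D3(BJ)/def2-SVP; the barriers, electronic energies in the gas phase, count from the separated molecules. This step's numbers are for its endo transition state. Endo and exo go by the alkene's methyl group here, and not by its ether group. At B3LYP/def2-SVP this step's barrier is 16.0 kcal/mol, at B3LYP-D3(BJ)/def2-SVP 5.9 kcal/mol: a move by -10.1 kcal/mol. The 95 steps of its class computed alike show -9.6 kcal/mol in the median for that change, eight of ten between -10.3 kcal/mol and -8.2 kcal/mol: this step lies inside that span. For a next step of this class computed alike: add the class's median to the barrier at B3LYP/def2-SVP and allow for 1.4 kcal/mol: so near the sum came to the barrier at B3LYP-D3(BJ)/def2-SVP in eight of ten or more of these steps. On this step itself 16.0 kcal/mol with the median added gives 6.4 kcal/mol, 0.5 kcal/mol from the 5.9 kcal/mol at B3LYP-D3(BJ)/def2-SVP: within that allowance.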